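How far, and which way, is the barrier of this step corrected, and what margin belongs on a further step of its class? As drawn, `C=[CH2:2].N[N:9](O)[CH:4]=O>>C=[CH:2][CH:4]=O.N[NH:9]O` sets a formyl group on N9, along with an amino group and a hydroxyl group on that same nitrogen, while C2 is a methylene end of ethene. The steps of one class all share one pattern of changing bonds between the same elements; in this step a carbon-carbon bond forms, a hydrogen-nitrogen bond forms, a carbon-hydrogen bond breaks and a carbon-nitrogen bond breaks; the members are steps that start from two molecules, taken from a public data set and computed anew. In the steps of one class the same bonds change and the same ones share an atom; the members have at most 10 non-hydrogen atoms. One molecule, `C=[CH2:2]`, is ethene: two carbons joined by a double bond, each bearing two hydrogens, with H2 one of the two hydrogens on C2. The other molecule, `N[N:9](O)[CH:4]=O`, is built around N9, which bears three groups and no hydrogen. C4 is the carbon of the formyl group and bears a doubly bound oxygen and one hydrogen of its own. Neither molecule carries a formal charge as drawn. Two bonds break in the same step, C2-H2 and N9-C4, and two bonds form, C4-C2 and N9-H2. At the saddle point the reacting atoms C2, C4, N9 and H2 form a ring of four atoms, linked in that order. The products are `C=[CH:2][CH:4]=O`, where C2 bears the formyl group in place of H2, and `N[NH:9]O`, where N9 bears the former H2 in place of the formyl group. In this class two molecules meet at the saddle point; level, geometries and harmonic frequencies: B3LYP-D3(BJ)/def2-SVP; ideal gases, 298.15 K, 1 atm each; barriers count from the separated molecules. A free energy of activation holds more than the electronic barrier: the changes in zero-point energy and thermal enthalpy, and the entropy change times minus the temperature. This step's barrier is 61.3 kcal/mol in electronic energy and 70.2 kcal/mol in free energy: a correction of +8.9 kcal/mol. The entropy term alone comes to +11.6 kcal/mol: at the saddle point two molecules move as one unit, and free motion has turned into vibration. Four in five of 130 counted steps of the class show a correction from +8.3 kcal/mol to +11.2 kcal/mol, median +9.7 kcal/mol; this step's correction lies inside that range. To estimate a further step of this class, add 9.7 kcal/mol to its electronic barrier and expect to be within 1.5 kcal/mol, as for at least four in five counted steps. Tried on this step: 61.3 kcal/mol and 9.7 kcal/mol add up to 71.0 kcal/mol; the calculation gives 70.2 kcal/mol: 0.8 kcal/mol off, inside the margin.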